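How high is the barrier of this step, and what does its transition state look like?

Let us begin with what the forecaster could see and what it could not. The forecaster could see the structures and which bonds change, and it could see no number of the calculation. Here is the step as drawn: `CS[C:2]([O:7][CH2:8][C:4](C1CC1)=[CH2:6])=[S:3]>>CS[C:2](=[O:7])[S:3][CH2:6][C:4](C1CC1)=[CH2:8]`. As drawn, from left to right, this step is a concerted [3,3] rearrangement of an O-allylic thiono compound to the S-allylic thiolo compound.

In the reactant C2 carries a methylthio group, a double bond to S3 and a single bond to O7. O7 is joined to the methylene carbon C8, and C8 stands on C4, which bears a cyclopropyl ring and a double bond to the terminal carbon C6. S3-C6 forms and O7-C8 breaks. In the drawing C2-O7 rises to a double bond and S3-C2 drops to a single bond, while C8-C4 rises to a double bond and C4-C6 drops to a single bond. The reacting atoms form a ring of six atoms, and the transition state in question is a boat: the six atoms lie roughly as in the boat form of cyclohexane, as opposed to its chair form.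

The forecaster reasoned that the step should be strongly downhill, since a carbon-oxygen double bond and a carbon-sulfur single bond would replace a carbon-sulfur double bond and a carbon-oxygen single bond. It inferred that the transition state would be early and would resemble the reactant. The forecaster expected the breaking carbon-oxygen bond to be only moderately stretched at that point. It expected the forming sulfur-carbon bond to be still long, since sulfur should form long bonds even when fully made. The boat form should suffer from eclipsing across the ring, and that should cost energy. The forecaster thought the cyclopropyl group on C4 should slightly ease the step. It concluded with one figure for the barrier, one distance for each of the two bonds and an early position on the path.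

Now to the energies: the level is ωB97X-D/def2-SVP//B3LYP-D3(BJ)/def2-SVP in the gas phase and the energies are given in electronic energy, unless something else is named; a barrier is counted from the reactant at its lowest located minimum. On the geometries optimised at B3LYP-D3(BJ)/def2-SVP, the saddle point's and those of the minima on both sides, the barrier in electronic energy above the reactant at its lowest located minimum in the gas phase comes to 25.9 kcal/mol at B3LYP-D3(BJ)/def2-SVP, 31.4 kcal/mol at M06-2X/6-311+G(d,p), 27.9 kcal/mol at PBE0-D3(BJ)/def2-TZVP, 29.9 kcal/mol at ωB97X-D/6-311+G(d,p) and 32.5 kcal/mol at ωB97X-D/def2-SVP. The blind forecast of 31.0 kcal/mol for the barrier in electronic energy above the reactant at its lowest located minimum at ωB97X-D/def2-SVP//B3LYP-D3(BJ)/def2-SVP in the gas phase came out 1.5 kcal/mol too low, which counts as a hit. Between the two ends of the step the calculation arrives at a reaction energy in electronic energy between the separate, relaxed molecules of the two sides at ωB97X-D/def2-SVP//B3LYP-D3(BJ)/def2-SVP in the gas phase that comes to -11.9 kcal/mol.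

The next question is the geometry of the saddle point, and the breaking bond is the place to start. The optimised structures have O7-C8 at 1.44 Å at the reactant end of the path and then O7-C8 at 1.93 Å at the transition state. The forecast of 2.05 Å for O7-C8 came out 0.12 Å too long, which counts as a hit. For the forming bond the path ends with S3-C6 at 1.84 Å at the product end of the path, and the saddle point has S3-C6 at 2.61 Å at the transition state. The forecast of 2.55 Å for S3-C6 came out 0.06 Å too short, which counts as a hit.

The next tools are bond orders and charges: the bond orders are of Wiberg's kind, in the IAO basis and the charges are IAO charges, at B3LYP-D3(BJ)/def2-SVP. At the end of the ring that holds C2, the saddle point has a bond order of 1.45 for C2-O7 at the transition state and a bond order of 1.37 for S3-C2. At the other end, the carbon chain has a bond order of 1.33 for C8-C4 and a bond order of 1.51 for C4-C6. The charges belong to the same picture of the ring. Oxygen O7 carries -0.30 e on O7 at the reactant end of the path and then -0.39 e on O7 at the transition state, and the terminal carbon carries -0.30 e on C6 at the reactant end of the path and then -0.20 e on C6 at the transition state.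

That leaves the two bonds that the drawing marks as forming and breaking. The saddle point holds a bond order of 0.29 for S3-C6 and a bond order of 0.40 for O7-C8. S3-C6 stands at 30% of its change in bond order, and O7-C8 stands at 55% of its change in bond order. The two forming and breaking bonds have made 42% of their change in bond order on average. O7-C8 is further along than S3-C6 at the transition state. Along the path O7-C8 changes before S3-C6. The path runs in one stage. The blind forecast that the transition state would be early does not hold: the saddle point is central.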